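Start with what you can read off the drawing, `N[C:1](N)([CH:6]=O)[CH3:7]>>N[C:1](N)=[CH2:7].O=[CH2:6]`: C1 bears two amino groups and stands next to the two other carbons of the reacting set, the aldehyde carbon C6 and the methyl carbon C7. What changes in this step is this: a carbon-hydrogen bond forms, a carbon-carbon bond breaks, a carbon-hydrogen bond breaks and a carbon-carbon single bond becomes a double bond; the class of this step holds steps that start from one molecule, taken from two public data sets and computed anew, that share one pattern of such changes with it. Membership goes by the changing bonds and by which of them share an atom, not by what else the molecule bears; the largest member has 10 non-hydrogen atoms.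

What is the starting molecule? It is one aldehyde, `[CH3:7][C:1](N)(N)[CH:6]=O`, and C6 is its carbonyl carbon, with a double bond to oxygen and one hydrogen of its own. Which hydrogen takes part? It is H7, one of the three on C7. C7-H7 breaks and C6-H7 forms. C1-C6 breaks as well, and that parts the one molecule into two. What shape do the reacting atoms take at the saddle point? C1, C6, H7 and C7 form a ring of four atoms there. And what is new in the products? In the alkene `[CH2:7]=[C:1](N)N`, C1-C7 rises to a double bond, and C7 is a methylene end bearing two hydrogens. C1 now bears that double bond and its two amino groups. In formaldehyde, `[CH2:6]=O`, C6 bears its oxygen and two hydrogens, with H7 the new one.

Measured from the minimum at the reactant end of the path, the two barriers share one level, B3LYP-D3(BJ)/def2-SVP in the gas phase, which also gave geometries and harmonic frequencies; in this class one molecule passes through the saddle point. The zero-point energy is the vibrational energy left at absolute zero; the saddle point's share less the starting point's is added to the electronic barrier. A correction of -3.0 kcal/mol leads from this step's barrier of 75.7 kcal/mol in electronic energy to 72.7 kcal/mol with zero-point energy. In the 270 steps counted for this class the median correction is -3.7 kcal/mol, four in five from -5.7 kcal/mol to -2.9 kcal/mol; this step's correction lies inside that range. Taking 3.7 kcal/mol off the electronic barrier of each of these steps gave the one with zero-point energy to within 2.0 kcal/mol in at least four cases in five: the margin to keep. Here: 75.7 kcal/mol less 3.7 kcal/mol leaves 72.0 kcal/mol, against 72.7 kcal/mol computed: 0.7 kcal/mol apart, inside the margin.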